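In `[N-:1]=[N+:5]=[O:2].CCOC(=O)C[C:4]#[CH:7]>>CCOC(=O)C[c:4]1[n:1][n:5][o:2][cH:7]1`, the bonds to make are O2-C7 and N1-C4, and no atom is lost from its bonding partner. The step drawn here, read from left to right, is a 1,3-dipolar cycloaddition of nitrous oxide to an alkyne.

Going through the drawing atom by atom: nitrous oxide is a chain of three atoms, with N1 at one end carrying the formal minus charge, N5 in the middle carrying the formal plus charge, and O2 at the other end. Both ends react, and N5 only ever bonds to those two. The alkyne is a terminal one. C7, the carbon that takes O2, carries a hydrogen. C4, the carbon that takes N1, carries a methylene, and that methylene leads straight to the carbonyl carbon of the ethyl ester group. C7-C4 is a triple bond in the alkyne and is no longer drawn as one in the product. O2-N5 and N5-N1 are both drawn double in nitrous oxide, and both stand as ring bonds in the product. The formal charges on N1 and N5 are gone in the product as drawn.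

One level serves throughout, B3LYP-D3(BJ)/def2-SVP, and the energies are electronic; each barrier stands above the separated molecules; no structure was relaxed in a solvent model: each such model acts on the gas-phase geometries as they are. The barrier of this step is 23.3 kcal/mol in the gas phase, 24.7 kcal/mol in a conductor-like polarizable continuum model of toluene, and the shift is +1.4 kcal/mol. Across the 99 steps counted in this class, this change of medium moves the barrier by +1.0 kcal/mol in the median; +0.8 kcal/mol to +1.3 kcal/mol covers eight of ten steps; this step, itself counted, lies above that span. For a further step that belongs to this class, the class's rule gives that step's barrier in the conductor-like model of toluene as the one in the gas phase plus 1.0 kcal/mol; the margin on that is 0.3 kcal/mol (so far does the span reach from its median); the margin is as wide as the shift scatters in the class and says nothing of a model's accuracy. This step's barrier by the rule is 23.3 kcal/mol plus 1.0 kcal/mol, which is 24.3 kcal/mol; the calculation in the conductor-like model of toluene gives 24.7 kcal/mol; the gap, 0.4 kcal/mol, lies outside the margin; without the 1.0 kcal/mol of the rule the gap is 1.4 kcal/mol.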